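`C[C:7](F)=[C:9]=O.FC(F)[CH:2]=[O:3]`

Fluorine stands close to both carbon ends of the bonds at stake: one fluorine atom sits directly on the ketene carbon C7, and two sit on the carbon next to the aldehyde carbon C2. The reaction as drawn is `C[C:7](F)=[C:9]=O.FC(F)[CH:2]=[O:3]>>C[C@:7]1(F)[C:9](=O)[O:3][C@H:2]1C(F)F`. As drawn, from left to right, this step is a [2+2] cycloaddition of a ketene with a carbonyl compound to a beta-lactone. The ketene partner, `C[C:7](F)=[C:9]=O`, holds a row of three atoms linked by two consecutive double bonds: C7, C9 and a terminal oxygen. Besides its double bond to C9, C7 bears a methyl group and the fluorine atom. C9 bears no substituent at all; its four valences go to the double bonds to C7 and to that oxygen. The carbonyl partner, `[O:3]=[CH:2]C(F)F`, is an aldehyde: C2 bears one hydrogen and a difluoromethyl group, and it is double-bonded to O3. Two bonds form between the molecules. C7-C2 joins the fluorinated, methylated end of the ketene to the aldehyde carbon, and C9-O3 joins the central ketene carbon to the aldehyde oxygen. C7-C9 drops to a single bond, and C2-O3 drops to a single bond. No bond breaks as drawn, and every atom of both molecules is kept. The oxygen on C9 takes no new bond and keeps its double bond to C9. The product, `C[C@:7]1(F)[C:9](=O)[O:3][C@H:2]1C(F)F`, contains a new four-membered ring running C7, C9, O3, C2. O3 is now the ring oxygen, bonded to two carbons; C9 is a ring carbonyl carbon; C7 and C2 are neighbouring ring carbons, each with four different substituents, and both are drawn as stereocentres. Gas phase, electronic energies, barriers from the separated molecules; the geometries come from B3LYP-D3(BJ)/def2-SVP. +4.3 kcal/mol: by so much this step's barrier moves from B3LYP-D3(BJ)/def2-SVP, 14.6 kcal/mol, to B3LYP-D3(BJ)/def2-TZVP, 18.9 kcal/mol. Among the 357 steps of its class computed alike the median move is +3.0 kcal/mol; between +2.2 kcal/mol and +4.1 kcal/mol lie eight of ten: this step lies over the upper end of that span. What to allow for on a next step of this class computed alike: 1.1 kcal/mol around the barrier at B3LYP-D3(BJ)/def2-SVP with the class's median added, as in eight of ten or more of these steps. Held against this step: the sum, 17.6 kcal/mol, lies 1.3 kcal/mol from the barrier at B3LYP-D3(BJ)/def2-TZVP, 18.9 kcal/mol: outside the allowance.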